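Notes on this step, starting at the reactant end, where every bond still stands as drawn. Two partners: the azide `N#Cc1cccc(N=[N+]=[N-])c1` and the alkyne `C#Cc1ncco1`. With labels on the reacting atoms, the whole step is `N#Cc1cccc([N:7]=[N+:1]=[N-:4])c1.c1coc([C:3]#[CH:6])n1>>N#Cc1cccc(-[n:7]2[n:1][n:4][cH:6][c:3]2-c2ncco2)c1`. As drawn, from left to right, this step is a 1,3-dipolar cycloaddition of an azide to an alkyne.

Go through the azide. The chain N7, N1, N4 hangs off a benzene ring through N7, and a cyano group stands meta to it on that ring. In the left-hand drawing N7 is double-bonded to N1 and N1 to N4, with a formal plus on N1 and a formal minus on N4. Now the alkyne. C3 and C6 share the triple bond. C6 carries the hydrogen, and C3 carries the oxazole ring, attached at the ring carbon between its oxygen and its nitrogen.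

Now the right-hand side. The product holds a new five-membered ring of three nitrogens and two carbons. Two bonds form, N7-C3 and N4-C6. Going round the new ring: N7, N1, N4, C6, C3, and back to N7. So the nitrogen bearing the benzene ring ends up joined to the carbon bearing the oxazole ring, and the one hydrogen on the new ring stands on C6, next to N4. C3-C6 is triple on the left and a ring bond on the right, and N7-N1 and N1-N4 also end as ring bonds. The cyano group and the oxazole ring take no part in the drawn changes.

Three things to pin down along the path. Two conventions come into play for that. Unless something else is named, an energy here is an electronic energy at B3LYP-D3(BJ)/def2-SVP in the gas phase and a barrier is counted from the complex of the two partners. By bond order is meant the Wiberg bond order in the IAO basis. The path runs in one stage.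

Where does the transition state lie? The transition state lies at 28% of the stretch of the path in which the bonds change. Atoms to watch are N7 with C3 and N4 with C6: once 28% of the stretch of the path in which the bonds change lies behind, the electronic energy at B3LYP-D3(BJ)/def2-SVP in the gas phase has come to 20.6 kcal/mol above the complex of the two partners; N7-C3 measures 2.30 Å (bond order 0.21), N4-C6 measures 2.06 Å (0.36).

How high is the barrier there? The calculation gives a barrier of 20.6 kcal/mol above the complex of the two partners, in electronic energy at B3LYP-D3(BJ)/def2-SVP in the gas phase. Beside it stands a barrier of 24.9 kcal/mol above the complex of the two partners, in electronic energy at ωB97M-V/def2-TZVP//B3LYP-D3(BJ)/def2-SVP in the gas phase.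

How far have the two forming bonds come at that point? At the transition state the two forming bonds stand, on average, at 22% of their change in bond order; under 40% counts as early and over 60% as late, so it is early; the per cent of the stretch measures something else, the place on the way.

Next stop, same atoms, N7 with C3 and N4 with C6: once 76% of the stretch of the path in which the bonds change lies behind, the electronic energy at B3LYP-D3(BJ)/def2-SVP in the gas phase has come to 19.6 kcal/mol below the complex of the two partners; N7-C3 measures 1.79 Å (bond order 0.81), N4-C6 measures 1.44 Å (1.15). At 76% of that stretch the path is not yet at its end: the energy there lies 43.5 kcal/mol above the minimum at the product end of the path. For the whole step the calculation has a reaction energy that comes to -63.1 kcal/mol between the minima at the two ends of the path, in electronic energy at B3LYP-D3(BJ)/def2-SVP in the gas phase.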